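Which groups sit on or next to the reacting atoms in `CCC(=O)c1cc[n:7]cc1.C[C:8](=[O:4])[O:1][OH:5]>>CCC(=O)c1cc[n+:7]([O-:5])cc1.C[C:8]([OH:4])=[O:1]`? The step drawn here, read from left to right, is an oxidation of a pyridine at nitrogen to its N-oxide by a peracid.

On the pyridine, N7 is a neutral ring nitrogen whose only neighbours are two ring carbons. Each of these carbons bears a hydrogen, and so does each of the two ring carbons beyond them. A propanoyl group, a ketone carbonyl carrying an ethyl group, stands on the ring carbon para to N7.

What does the peracid bring to N7? Its peroxide chain runs from C8 through O1 to O5, and O5 is the terminal oxygen, bearing H5. C8 is the carbonyl carbon: it carries a methyl group and is double-bonded to O4.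

Which bonds change between these atoms? Two bonds form, N7-O5 and H5-O4. Two bonds break, O5-O1 and O5-H5. Within the acid part, O1-C8 rises to a double bond and C8-O4 drops to a single bond.

What is new in the products? The oxygen on N7 is O5, the peroxide oxygen that bore H5, and O1 stays with C8. As drawn, N7 now has a positive formal charge and O5 a negative one. The second product is acetic acid.

On geometries from B3LYP-D3(BJ)/def2-SVP throughout: electronic energies in the gas phase, with barriers from the separated molecules. From B3LYP/def2-SVP to B3LYP-D3(BJ)/def2-SVP this step's barrier goes from 18.2 kcal/mol to 15.0 kcal/mol: by -3.2 kcal/mol. The moves of 58 steps computed alike in its class have the median -2.9 kcal/mol; eight of ten of those steps lie between -5.2 kcal/mol and -2.7 kcal/mol: this step lies inside that span. The barrier at B3LYP-D3(BJ)/def2-SVP of a next step computed alike is estimated by its barrier at B3LYP/def2-SVP with the class's median added, give or take 2.3 kcal/mol: in eight of ten cases or more a counted step stayed within the allowance. Taken as it is, this step's barrier at B3LYP/def2-SVP misses the one at B3LYP-D3(BJ)/def2-SVP by 3.2 kcal/mol; adding the median gives 15.3 kcal/mol and leaves 0.3 kcal/mol: within the allowance. This step is itself among the 58 steps counted.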